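`Fc1ccc([C:7]#[N+:1][CH2-:9])cc1.COB(OC)[C:3]#[CH:8]`

A para-fluorophenyl ring sits on C7 and a boron atom carrying two methoxy groups sits on C3 in this drawing: `Fc1ccc([C:7]#[N+:1][CH2-:9])cc1.COB(OC)[C:3]#[CH:8]>>COB(OC)[C:3]1=[CH:8][CH2:9][N:1]=[C:7]1c1ccc(F)cc1`. As drawn, from left to right, this step is a 1,3-dipolar cycloaddition of a nitrile ylide to an alkyne.

The left side has two molecules. The nitrile ylide `[CH2-:9][N+:1]#[C:7]c1ccc(F)cc1` has C7 triply bonded to N1; N1 carries a formal plus charge and is bonded to C9, a methylene end with a formal minus charge. The alkyne `[CH:8]#[C:3]B(OC)OC` has a triple bond between C3 and C8, with the boron on C3 and one hydrogen on C8. The right side is one neutral molecule, `COB(OC)[C:3]1=[CH:8][CH2:9][N:1]=[C:7]1c1ccc(F)cc1`, with a five-membered ring made of C3, C8, C9, N1 and C7.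

Two bonds form and none breaks. C7-C3 is a new bond, and it joins the aryl-bearing carbon of the ylide to the boron-bearing carbon of the alkyne. C9-C8 is a new bond, and it joins the methylene end to the alkyne carbon that holds the hydrogen. C3-C8 is drawn as a double bond in the ring, and the carbon-nitrogen triple bond of the ylide is drawn as a double bond there too. The formal charges on N1 and C9 are gone from the product. The boron group and the aryl ring stand on neighbouring ring atoms, C3 and C7, while C9 is a ring methylene flanked by N1 and C8.

Only the level of the energy changes: the geometries are those of B3LYP-D3(BJ)/def2-SVP; electronic energies in the gas phase are used throughout; by reaction energy is meant the difference between the separate, relaxed molecules of the two sides. For this step the calculation gives a reaction energy of -86.6 kcal/mol at M06-2X/def2-TZVP and of -91.0 kcal/mol at ωB97M-V/def2-TZVP: a shift of -4.4 kcal/mol. Over 296 counted steps of this class, the shift has its median at -4.8 kcal/mol; -5.7 kcal/mol to -4.2 kcal/mol holds eight of ten; this step, one of those counted, lies inside that span. For a further step in this class, the reaction energy at ωB97M-V/def2-TZVP is estimated as the one at M06-2X/def2-TZVP less 4.8 kcal/mol, give or take 0.9 kcal/mol, as far as that span reaches from the median; such a margin covers the move from one level to the other and says nothing of the error left at the second. On this step: -86.6 kcal/mol less 4.8 kcal/mol gives -91.4 kcal/mol; the calculation at ωB97M-V/def2-TZVP has -91.0 kcal/mol, a gap of 0.4 kcal/mol, inside the margin.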